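Let us write the step on the board: `CC(=O)/[CH:3]=[N+:9](/C)[O-:7].CS[C:4]#[CH:2]>>CS[C:4]1=[CH:2][C@@H:3](C(C)=O)[N:9](C)[O:7]1`. On the left, C3 carries an acetyl group and one hydrogen, and it is double-bonded to N9. N9 carries a methyl group and O7, with the formal positive charge on N9 and the formal negative charge on O7. In the other molecule, C4 carries a sulfur atom with a methyl group on it, and C2, at the far end of the triple bond, carries one hydrogen.

As drawn, from left to right, this step is a 1,3-dipolar cycloaddition of a nitrone to an alkyne.

Two bonds form, C3-C2 and O7-C4, and C3-N9 drops to a single bond. C2-C4 is a triple bond on the left and a double bond on the right. The product is a five-membered ring of O7, C4, C2, C3 and N9.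

We have one set of structures: the saddle point and the minima on both sides were optimised at B3LYP-D3(BJ)/def2-SVP in the gas phase. At the saddle point the reacting atoms form a ring of five atoms, and the carbonyl group on C3 is s-trans, its oxygen on the side of its bond to C3 away from the double bond C3-N9.

How high is the barrier at the level of these geometries, and what does it read at other levels on the same structures? For the energies, unless the sentence names something else, read every energy as electronic energy at B3LYP-D3(BJ)/def2-SVP in the gas phase and every barrier as measured from the separated molecules. The calculation gives a barrier of 5.4 kcal/mol at B3LYP-D3(BJ)/def2-SVP in the gas phase, in electronic energy, above the separated molecules. For the step as a whole we have a -47.8 kcal/mol reaction energy at B3LYP-D3(BJ)/def2-SVP in the gas phase, in electronic energy, between the separate, relaxed molecules of the two sides.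

Now we keep the structures and change the level. What is the barrier at the first single point? This single point gives a barrier of 7.6 kcal/mol at M06-2X/6-31G(d)//B3LYP-D3(BJ)/def2-SVP in the gas phase, in electronic energy, above the separated molecules. Beside it stands a -55.4 kcal/mol reaction energy at M06-2X/6-31G(d)//B3LYP-D3(BJ)/def2-SVP in the gas phase, in electronic energy, between the separate, relaxed molecules of the two sides. Going from B3LYP-D3(BJ)/def2-SVP to M06-2X/6-31G(d)//B3LYP-D3(BJ)/def2-SVP, in electronic energy in the gas phase, raises the barrier, counted from the separated molecules, by 2.2 kcal/mol.

Next we change the basis set for the remaining single point. On the same structures we now have a barrier of 11.8 kcal/mol at M06-2X/def2-TZVP//B3LYP-D3(BJ)/def2-SVP in the gas phase, in electronic energy, above the separated molecules. For the step as a whole this single point has a -47.8 kcal/mol reaction energy at M06-2X/def2-TZVP//B3LYP-D3(BJ)/def2-SVP in the gas phase, in electronic energy, between the separate, relaxed molecules of the two sides. Going from B3LYP-D3(BJ)/def2-SVP to M06-2X/def2-TZVP//B3LYP-D3(BJ)/def2-SVP, in electronic energy in the gas phase, raises the barrier, counted from the separated molecules, by 6.4 kcal/mol.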